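Read the groups on the reacting atoms off the drawing: `C/[N+:1]([CH2-:3])=[CH:9]/C#N.CO[C:7](C)=[CH2:5]>>CO[C@@:7]1(C)[CH2:3][N:1](C)[C@@H:9](C#N)[CH2:5]1`. The step drawn here, read from left to right, is a 1,3-dipolar cycloaddition of an azomethine ylide to an alkene. In the ylide, N1 is the positive central nitrogen and carries a methyl group. One end of the ylide, C3, is a methylene carbon with the negative charge. The other end, C9, bears one hydrogen and a cyano group, and a double bond joins it to N1. The alkene also has two different ends: C5 is a methylene carbon, while C7 carries a methoxy group and a methyl group. Two bonds form between the molecules. C9-C5 joins the cyano-bearing end of the ylide to the methylene end of the alkene, and C3-C7 joins the methylene end of the ylide to the carbon with the methoxy group. C5-C7 drops to a single bond. The new ring in the product has five members, N1, C3, C7, C5 and C9, and it carries no formal charges. N1 now bears only single bonds, and C7 bears four carbon or oxygen neighbours.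

In this class two molecules meet at the saddle point; level, geometries and harmonic frequencies: B3LYP-D3(BJ)/def2-SVP, gas phase; both barriers count from the separated molecules. A barrier with zero-point energy is the electronic barrier plus the change in the energy that vibrations retain at absolute zero. The electronic barrier of this step, 5.8 kcal/mol, becomes 7.4 kcal/mol with zero-point energy: the correction amounts to +1.6 kcal/mol. Four in five of 62 counted steps of the class show a correction from +1.2 kcal/mol to +1.8 kcal/mol, median +1.6 kcal/mol; this step's correction lies inside that range. On a further step of the class add 1.6 kcal/mol to the electronic barrier and keep a margin of 0.4 kcal/mol: that held in at least four of five counted steps. Here: 5.8 kcal/mol plus 1.6 kcal/mol makes 7.4 kcal/mol, against 7.4 kcal/mol computed: 0.0 kcal/mol apart, inside the margin.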